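The bonds to be made and broken can be read from `COc1cccc([C:8](=[O:9])[SiH3:2])c1>>COc1cccc([C:8][O:9][SiH3:2])c1`: Si2-O9 forms and Si2-C8 breaks. The step drawn here, read from left to right, is a 1,2-shift of silicon from carbon to oxygen in an acylsilane. In the reactant, C8 is a carbonyl carbon with three partners: O9 through a double bond, Si2 through a single bond, and one carbon of a six-membered benzene ring. Si2 carries three hydrogens, and O9 has C8 as its sole neighbour. On the ring, a methoxy group stands meta to C8. In the product, O9 is a bridging atom with two neighbours, C8 and Si2. C8-O9 drops to a single bond. C8 is a carbene carbon in the product, drawn with two bonds, one to O9 and one to the ring, and with no hydrogen and no formal charge.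

A barrier is counted from the reactant at its lowest located minimum; the level is B3LYP-D3(BJ)/def2-SVP throughout, and the kind of energy is electronic; every structure stays as optimised in the gas phase; a solvent model changes the energy alone. In the gas phase this step's barrier is 36.3 kcal/mol; in a conductor-like polarizable continuum model of acetonitrile it is 36.7 kcal/mol, and the shift is +0.4 kcal/mol. Looking at all 105 counted steps of this class, the barrier shifts by a median of +1.0 kcal/mol, in eight of ten steps by +0.2 kcal/mol to +1.7 kcal/mol; this step is one of the counted; it lies within that span. Where a further step of this class comes in, the class's rule gives that step's barrier in the conductor-like model of acetonitrile as the one in the gas phase plus 1.0 kcal/mol; the margin that goes with the estimate is 0.8 kcal/mol (so far does the span reach from its median); the margin takes up the spread of the shift: how near a continuum model comes to a real solvent is another matter; with 0.8 kcal/mol of margin on 1.0 kcal/mol, eight cases of ten share the sign of the shift, while its size runs from +0.2 kcal/mol to +1.7 kcal/mol. Worked through for this step, 36.3 kcal/mol plus 1.0 kcal/mol equals 37.3 kcal/mol, and the calculation in the conductor-like model of acetonitrile has 36.7 kcal/mol; the two lie 0.6 kcal/mol apart, inside the margin; with nothing added the gap would be 0.4 kcal/mol: on this step the rule does worse than leaving the barrier as it is.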